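`CC(C)(C)/[CH:2]=[CH:5]/[CH2:9][Si:4](F)(F)F`

Si4-C2 has to be made and Si4-C9 has to be broken in the reaction `CC(C)(C)/[CH:2]=[CH:5]/[CH2:9][Si:4](F)(F)F>>CC(C)(C)[C@H:2]([CH:5]=[CH2:9])[Si:4](F)(F)F`. The step drawn here, read from left to right, is a 1,3-silyl shift of an allylsilane.

The reactant, `CC(C)(C)/[CH:2]=[CH:5]/[CH2:9][Si:4](F)(F)F`, contains a chain of three reacting carbon atoms, C2, C5 and C9, with a tert-butyl group on one terminus and a silicon atom on the other. C2 and C5 are joined by a double bond, drawn trans, and each of these two carbons carries one hydrogen. C9 is a methylene carbon, joined by single bonds to C5 and to Si4. Si4 carries three fluorine atoms, and C9 is its fourth neighbour in the reactant.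

The product, `[CH2:9]=[CH:5][C@@H:2](C(C)(C)C)[Si:4](F)(F)F`, is an isomer of the reactant, and one molecule goes over into one molecule with no other species taking part. Four bonds change in the same step. Si4-C2 forms and Si4-C9 breaks. C9-C5 rises to a double bond, and C5-C2 drops to a single bond. The silicon atom, with its three fluorine atoms, now stands on C2, and C9 has become the terminal methylene of a vinyl group. The product is thus again an allylsilane, with C2 as the carbon that bears the silicon.

The two carbons that exchange the silicon differ in what they bear. C9 carries two hydrogens in both structures and has no carbon neighbour besides C5. C2 carries one hydrogen and the tert-butyl group, whose quaternary carbon is bonded directly to C2, and so the new bond to silicon is made at a carbon that already has these two substituents. C5, the middle atom of the chain, carries one hydrogen in both structures and nothing else. In the product C2 has four different substituents, namely hydrogen, the tert-butyl group, the trifluorosilyl group and the vinyl group. It is a stereocentre there, drawn as a single configuration, and the reactant has no such centre.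

At B3LYP-D3(BJ)/def2-SVP in the gas phase: electronic energies, counted from the minimum at the reactant end of the path; a bond's progress is the share made of its change in Wiberg bond order between the path's two ends. The barrier comes to 45.7 kcal/mol, the reaction energy to +2.0 kcal/mol. The saddle point has Si4-C2 at 2.16 Å (bond order 0.36) and Si4-C9 at 2.15 Å (bond order 0.38). On the mean the two forming and breaking bonds have come 50% of their way at the saddle point; the 146 steps of its class computed alike show a median of 51%, eight of ten between 49% and 53%: this step lies at the lower edge of that span, within a point of its end. Cut in two at their median reaction energy, +4.1 kcal/mol, these steps stand so: the less uphill half has its saddle points at a median of 51%, the other half at 52%: within a point of each other: in this class the two halves do not part; this step is of the less uphill half. Beside two other classes computed alike, from the most downhill on, each with its median reaction energy and the median of how far the bonds have come at its saddle points: 239 steps of the kind a loss of carbon dioxide from a dioxazolone to an isocyanate (the Lossen type): -46.1 kcal/mol, 45%; 62 steps of the kind a 1,3-dipolar cycloaddition of a nitrone to an imine: -12.4 kcal/mol, 44%; this step's own class, 146 steps: +4.1 kcal/mol, 51%. Of every 100 steps of this step's class 0 have the bond in Si4-C2's place further along at the saddle point, 99 the one in Si4-C9's place, and in 1 the two are level or no call can be made; for this step no call can be made. A next step of this step's class has 2 points to allow for around the class's median: eight of ten or more of its steps keep within that.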